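A: Here is the step as drawn: `C[Si-:3](C)[S@@H+:9]CCc1cc(F)cc(F)c1>>C[SiH:3](C)[S:9]CCc1cc(F)cc(F)c1`. Si3 carries two methyl groups and a formal negative charge. Next to it stands S9, with a formal positive charge, H9 and a two-carbon chain that ends in a phenyl ring with two fluorine atoms.

B: And on the right?

A: Si3 still has both methyl groups and is still joined to S9, and it now holds the former H9 as well. S9 keeps the chain, and both formal charges are gone. One bond forms, Si3-H9, and one breaks, S9-H9.

B: The step drawn here, read from left to right, is a shift of a hydrogen from sulfur to silicon in the Lewis adduct of a silylene with a single thiol molecule, the second half of the insertion into the S-H bond, computed in the gas phase.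

A: Two methylene groups lie between S9 and the ring, and neither the ring nor its fluorine atoms take part in a drawn bond change.

B: Where do the structures for this step come from?

A: The saddle point and the minima on both sides were optimised at B3LYP-D3(BJ)/def2-SVP. Every other level is a single point on those geometries.

B: Then two questions are open. How high is the climb for H9 on its way from S9 to Si3, and how far does that number differ from one level to the next?

A: Here the level is B3LYP-D3(BJ)/def2-SVP in the gas phase, energies are told in electronic energy and a barrier is measured from the reactant at its lowest located minimum, save where something else is named. Let us take the shifts one level at a time, and the barriers themselves after them.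

B: Start with B3LYP/6-31G(d). What does it do?

A: Set against B3LYP-D3(BJ)/def2-SVP, B3LYP/6-31G(d)//B3LYP-D3(BJ)/def2-SVP raises the barrier, counted from the reactant at its lowest located minimum, by 4.1 kcal/mol; both barriers are in electronic energy in the gas phase.

B: And M06-2X/6-31G(d), with the basis set kept and the functional changed?

A: Set against B3LYP-D3(BJ)/def2-SVP, M06-2X/6-31G(d)//B3LYP-D3(BJ)/def2-SVP raises the barrier, counted from the reactant at its lowest located minimum, by 4.7 kcal/mol; both barriers are in electronic energy in the gas phase.

B: Keep that functional and change the basis set: what does M06-2X/def2-TZVP do?

A: Set against B3LYP-D3(BJ)/def2-SVP, M06-2X/def2-TZVP//B3LYP-D3(BJ)/def2-SVP raises the barrier, counted from the reactant at its lowest located minimum, by 4.4 kcal/mol; both barriers are in electronic energy in the gas phase.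

B: That leaves PBE0-D3(BJ)/def2-TZVP. What is its shift?

A: Set against B3LYP-D3(BJ)/def2-SVP, PBE0-D3(BJ)/def2-TZVP//B3LYP-D3(BJ)/def2-SVP raises the barrier, counted from the reactant at its lowest located minimum, by 1.6 kcal/mol; both barriers are in electronic energy in the gas phase.

B: Now the barriers themselves, in that order, with the geometry's own level at the head. What are they?

A: On the geometries optimised at B3LYP-D3(BJ)/def2-SVP, the saddle point's and those of the minima on both sides, the barrier in electronic energy above the reactant at its lowest located minimum in the gas phase comes to 8.4 kcal/mol at B3LYP-D3(BJ)/def2-SVP, 12.5 kcal/mol at B3LYP/6-31G(d), 13.1 kcal/mol at M06-2X/6-31G(d), 12.8 kcal/mol at M06-2X/def2-TZVP and 10.0 kcal/mol at PBE0-D3(BJ)/def2-TZVP.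

B: What about the reaction energies, from the reactant to the product?

A: The step carries a reaction energy of -54.7 kcal/mol in electronic energy between the reactant and the product, each at its lowest located minimum at B3LYP-D3(BJ)/def2-SVP in the gas phase. Next comes a reaction energy of -53.8 kcal/mol in electronic energy between the reactant and the product, each at its lowest located minimum at B3LYP/6-31G(d)//B3LYP-D3(BJ)/def2-SVP in the gas phase. Then comes a reaction energy of -57.4 kcal/mol in electronic energy between the reactant and the product, each at its lowest located minimum at M06-2X/6-31G(d)//B3LYP-D3(BJ)/def2-SVP in the gas phase. The fourth entry is a reaction energy of -55.9 kcal/mol in electronic energy between the reactant and the product, each at its lowest located minimum at M06-2X/def2-TZVP//B3LYP-D3(BJ)/def2-SVP in the gas phase. The series ends with a reaction energy of -55.7 kcal/mol in electronic energy between the reactant and the product, each at its lowest located minimum at PBE0-D3(BJ)/def2-TZVP//B3LYP-D3(BJ)/def2-SVP in the gas phase.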